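The forecaster reasoned that a step turning a cyanate into an isocyanate should release a great deal of energy. It thought that the cumulated product group would be the more stable arrangement, and that the new alkene would end up conjugated with the furan ring. From such a release the forecaster inferred that the transition state should come early on the path, with both partial bonds expected to be long. The furyl group on the carbon that bears the oxygen was thought to support positive charge as the oxygen leaves, so the forecaster expected the breaking bond to be stretched while the forming bond would still be only loosely made. The forecaster argued that the emerging conjugation would already be felt on the way up, and that this should keep the barrier below that of an ordinary rearrangement of this kind. It reasoned further that the unsubstituted alkene terminus would offer nothing to keep the nitrogen away.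

The structures themselves fix what has to happen. The reactant `c1coc([C@@H:7]([CH:1]=[CH2:4])[O:3][C:2]#[N:5])c1` carries on C7 a furan ring, a vinyl group made of C1 and C4, and the oxygen O3 of the cyanate group, whose carbon C2 is triply bonded to the terminal nitrogen N5. In the product `c1coc(/[CH:7]=[CH:1]/[CH2:4][N:5]=[C:2]=[O:3])c1` the nitrogen sits on C4. N5-C4 forms. O3-C7 breaks. C7-C1 rises to a double bond, and C1-C4 drops to a single bond. C2-O3 rises to a double bond, and N5-C2 is drawn double where it was triple. The atoms C7, C1, C4, N5, C2 and O3 close a ring of six at the transition state.

How long are the two partial bonds at that point? The breaking bond starts from O3-C7 measuring 1.51 Å at the reactant end of the path, and the optimised saddle point has O3-C7 measuring 1.97 Å at the transition state. On this distance, the forecast of 2.05 Å for O3-C7 came out 0.08 Å too long, which counts as a hit. The forming bond is the other question. The same structure shows N5-C4 measuring 2.80 Å, set against N5-C4 measuring 1.44 Å at the product end of the path. The blind forecast of 2.15 Å for N5-C4 at the transition state came out 0.65 Å too short. The saddle point carries a single imaginary frequency of 174i cm-1; within that motion O3-C7 makes up 55% of the stretching of the two forming and breaking bonds in the imaginary mode, and N5-C4 makes up 45% of the stretching of the two forming and breaking bonds in the imaginary mode.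

Distances say where the atoms stand; bond orders say how much bonding has changed. For what comes next, the charges are IAO charges and the bond orders are of Wiberg's kind, in the IAO basis, at B3LYP-D3(BJ)/def2-SVP. The calculation finds O3-C7 with a bond order of 0.37 at the transition state and N5-C4 with a bond order of 0.08. Around the rest of the ring stand C2-O3 with a bond order of 1.43, N5-C2 with a bond order of 2.49 and C7-C1 with a bond order of 1.21, and the old alkene appears as C1-C4 with a bond order of 1.75. Expressed as progress, O3-C7 has made 53% of its change in bond order, while N5-C4 has made 8% of its change in bond order. On average the two forming and breaking bonds stand at 30% of their change in bond order. As to the place of the saddle point on the path, the blind forecast that the transition state would be early holds: the transition state is early. The sequence of events is also given: along the path O3-C7 changes before N5-C4, and the path has a single stage.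

The charges can be followed atom by atom. The leaving oxygen goes from O3 with a charge of -0.30 e at the reactant end of the path to O3 with a charge of -0.40 e at the transition state. The carbon it leaves goes from C7 with a charge of 0.08 e at the reactant end of the path to C7 with a charge of 0.03 e at the transition state. The nitrogen goes from N5 with a charge of -0.32 e at the reactant end of the path to N5 with a charge of -0.40 e at the transition state.

There remain the energies, for which a convention is needed: barriers are counted from the reactant at its lowest located minimum; unless something else is named they are given in electronic energy with zero-point energy, in the gas phase, at ωB97M-V/def2-TZVP//B3LYP-D3(BJ)/def2-SVP. Across the whole step the computation yields a reaction energy in electronic energy with zero-point energy between the separate, relaxed molecules of the two sides at ωB97M-V/def2-TZVP//B3LYP-D3(BJ)/def2-SVP in the gas phase that comes to -31.1 kcal/mol. The climb to the six-membered saddle point comes out as a barrier in electronic energy with zero-point energy above the reactant at its lowest located minimum at ωB97M-V/def2-TZVP//B3LYP-D3(BJ)/def2-SVP in the gas phase that comes to 11.3 kcal/mol. The blind forecast of 22.0 kcal/mol for the barrier in electronic energy with zero-point energy above the reactant at its lowest located minimum at ωB97M-V/def2-TZVP//B3LYP-D3(BJ)/def2-SVP in the gas phase came out 10.7 kcal/mol too high.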